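`c1ccc(-[c:4]2[n:9][n:8][cH:2][n:10][n:6]2)nc1.CO[C:7]#[CH:5]`

Which bonds among C4, C7, C2 and C5 have to be made, and which have to give way, is read from the drawn step: `c1ccc(-[c:4]2[n:9][n:8][cH:2][n:10][n:6]2)nc1.CO[C:7]#[CH:5]>>CO[C:7]1=[CH:5][C@H:2]2[N:8]=[N:9][C@:4]1(c1ccccn1)[N:6]=[N:10]2`. The step drawn here, read from left to right, is a Diels-Alder reaction of an azine with an alkyne. The left side holds two molecules. The azine is a tetrazine, a six-membered ring of four nitrogen atoms and two carbon atoms, C2 and C4, with two nitrogen atoms between them on each path round the ring. C2 bears a hydrogen atom, and C4 bears a pyridine ring, attached through the carbon next to the pyridine nitrogen. The alkyne is methoxyacetylene, whose triple bond C7-C5 has a methoxy group on C7 and a hydrogen atom on C5. The right side holds one molecule, a bicycle with C2 and C4 as bridgeheads, joined by three bridges of two atoms each: C7 and C5, N9 and N8, N6 and N10. Two bonds form. C4-C7 joins the carbon bearing the pyridine ring to the carbon bearing the methoxy group, and C2-C5 joins the two carbons that each carry a hydrogen atom. C7-C5 is a triple bond on the left and a double bond on the right. In the former tetrazine ring, C4-N6, C4-N9, N10-C2 and N8-C2 each drop to a single bond, while N6-N10 and N9-N8 each rise to a double bond. No bond is lost outright. C2 and C4 are drawn as stereocentres on the right. The two reaction energies told here are taken between the separate, relaxed molecules of the two sides, as the product side's energy less the reactant side's; geometries, harmonic frequencies and energies are all computed at B3LYP-D3(BJ)/def2-SVP in the gas phase; throughout this class two molecules become one. A correction of +3.4 kcal/mol leads from this step's reaction energy of -46.5 kcal/mol in electronic energy to -43.1 kcal/mol with zero-point energy. Zero-point energy is what vibrations hold even at absolute zero, and the correction is its change from the reactant side to the product side; one molecule made from two has more vibrations than the two had together. Leaving the class aside and counting all 30,156 computed steps in which two molecules become one, none larger than 28 non-hydrogen atoms, the median of the corrections is +4.5 kcal/mol and four in five fall between +3.4 kcal/mol and +5.6 kcal/mol; a step of an unknown class can go by the rule by the count of molecules: add 4.5 kcal/mol to its electronic reaction energy, with a margin of 1.1 kcal/mol. That margin comes from the classes counted, most of them cycloadditions, and holds less often outside them. The 182 steps counted for this class have their median correction at +3.5 kcal/mol, and four in five of the corrections lie between +3.0 kcal/mol and +3.9 kcal/mol; the step told here stands inside that range. The class's rule gives a further step's reaction energy with zero-point energy as its electronic reaction energy plus 3.5 kcal/mol, and its margin is 0.5 kcal/mol (how far that range reaches from its median: at least four in five of the counted steps stay within that margin); it is the correction's spread that the margin measures: how accurate the reaction energy is at this level is another matter. This step by the count of molecules: -42.0 kcal/mol, against -43.1 kcal/mol from the calculation, a gap of 1.1 kcal/mol, inside the count's margin of 1.1 kcal/mol. By the class's median, -46.5 kcal/mol plus 3.5 kcal/mol, the estimate for this step is -43.0 kcal/mol: a gap of 0.1 kcal/mol to the computed -43.1 kcal/mol, inside the class's margin of 0.5 kcal/mol; the nearer estimate is the class's.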